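How do I think through this step, starting from nothing but the drawing?

Begin with the reactant, `C[CH2:1][C@@H:8](CC=O)[N+:5](C)(C)[O-:2]`. N5 carries a formal positive charge, two methyl groups and O2, and O2 carries a formal negative charge. N5 is joined to C8, and C8 also bears a methylene group leading on to an aldehyde group. Next to C8 stands C1, which holds a methyl group and H1.

Now set the two sides next to each other: `C[CH2:1][C@@H:8](CC=O)[N+:5](C)(C)[O-:2]>>C/[CH:1]=[CH:8]\CC=O.C[N:5](C)[OH:2]`. H1-O2 forms, H1-C1 breaks and C8-N5 breaks, and C1-C8 rises to a double bond. The step drawn here, read from left to right, is a Cope elimination.

That leaves several open questions. How are H1 and N5 placed about C1-C8 at the saddle point? How long are the three changing bonds there, and how far has each come? How high is the barrier, and where does the step end?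

Take the geometry. The optimised saddle point has an angle H1-C1-C8-N5 of -2° at the transition state. The reactant has H1-C1 measuring 1.10 Å at the reactant end of the path and C8-N5 measuring 1.59 Å. The saddle point shows 1.29 Å for H1-O2 and 1.31 Å for H1-C1 and 2.14 Å for C8-N5 at the transition state.

How far has each bond come? For this question, bond orders are Wiberg bond orders in the IAO basis and charges are IAO charges. H1-O2 has covered 48% of the way to its product bond order at the transition state, and H1-C1 has covered 47% of the way to its product bond order. In the calculation, at the transition state, H1-O2 and H1-C1 are about equally far along. For the bond to nitrogen, C8-N5 has covered 56% of the way to its product bond order at the transition state. Of the two breaking bonds, the bond order of C8-N5 at the transition state, 0.37, is smaller than that of H1-C1, 0.49.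

What becomes of the formal charges on N5 and O2? O2 carries a charge of -0.71 e on O2 at the reactant end of the path, and the saddle point has a charge of -0.49 e on O2 at the transition state. N5 carries a charge of 0.27 e on N5 at the reactant end of the path, and the saddle point has a charge of 0.11 e on N5 at the transition state.

Which bonds carry the motion across the saddle point? The structure has a single imaginary frequency of 981i cm-1. Of the stretching of the three forming and breaking bonds in the imaginary mode, H1-O2 makes up 54%. Of the stretching of the three forming and breaking bonds in the imaginary mode, C8-N5 makes up 1%.

Where between reactant and product are we? The three forming and breaking bonds have made 50% of their change in bond order on average at the transition state. Accordingly, the transition state is central, and the path has a single stage.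

Now the energy. Here the level is B3LYP-D3(BJ)/def2-SVP in the gas phase, energies are told in electronic energy and a barrier is measured from the minimum at the reactant end of the path, save where something else is named. In the calculation, on the geometries optimised at B3LYP-D3(BJ)/def2-SVP, the saddle point's and those of the minima on both sides, the barrier in electronic energy above the minimum at the reactant end of the path in the gas phase comes to 12.6 kcal/mol at B3LYP-D3(BJ)/def2-SVP, 15.6 kcal/mol at B3LYP/6-31G(d), 16.6 kcal/mol at PBE0-D3(BJ)/def2-TZVP and 17.1 kcal/mol at ωB97X-D/def2-SVP. The step ends with a reaction energy of -10.5 kcal/mol in electronic energy between the minima at the two ends of the path at B3LYP-D3(BJ)/def2-SVP in the gas phase.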